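Let us begin at the reactant end of the path, with the whole step on the board: `CC[S@@H+:2][Si-:1](c1ccco1)c1ccco1>>CC[S:2][SiH:1](c1ccco1)c1ccco1`. The step drawn here, read from left to right, is a shift of a hydrogen from sulfur to silicon in the Lewis adduct of a silylene with a single thiol molecule, the second half of the insertion into the S-H bond, computed in the gas phase.

Look at the left side. S2 carries the ethyl group, H2 and Si1, and it bears the formal positive charge. Si1 carries S2 and the two furan rings, five-membered rings with one oxygen each, and it bears the formal negative charge. On the right side both formal charges are gone. S2 keeps the ethyl group and Si1, and the former H2 now stands on Si1. Reading across, S2-H2 breaks and Si1-H2 forms. H2 is the one atom that changes partner, and the two furan rings are drawn alike on both sides. Si1 has three neighbours on the left and four on the right, and S2 has three on the left and two on the right. So each side of the arrow gives us one molecule, and we have one hydrogen to follow from S2 to Si1.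

Two conventions go up in the corner of the board before we walk along the path. Unless something else is named, an energy here is an electronic energy at B3LYP-D3(BJ)/def2-SVP in the gas phase and a barrier is counted from the minimum at the reactant end of the path, and bond orders are Wiberg bond orders in the IAO basis.

Our eyes go to H2, with one distance to Si1 and one to S2. The point at 49% of the stretch of the path in which the bonds change has an electronic energy at B3LYP-D3(BJ)/def2-SVP in the gas phase of 13.8 kcal/mol above the minimum at the reactant end of the path, with 1.78 Å for Si1-H2 (bond order 0.34), 1.49 Å for S2-H2 (0.62).

Where does the transition state lie? The transition state is reached at 66% of the stretch of the path in which the bonds change. How far have the two changing bonds come at that transition state, counted in bond order? At the transition state the two forming and breaking bonds stand, on average, at 63% of their change in bond order; under 40% counts as early and over 60% as late, so it is late; the per cent of the stretch measures something else, the place on the way. How high does that saddle point stand? The calculation gives a barrier of 15.3 kcal/mol above the minimum at the reactant end of the path, in electronic energy at B3LYP-D3(BJ)/def2-SVP in the gas phase. Beside it we write a barrier of 18.6 kcal/mol above the minimum at the reactant end of the path, in electronic energy at ωB97M-V/def2-TZVP//B3LYP-D3(BJ)/def2-SVP in the gas phase.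

We go on along the path, and we read Si1-H2 and S2-H2 once more. The point at 96% of the stretch of the path in which the bonds change has an electronic energy at B3LYP-D3(BJ)/def2-SVP in the gas phase of 10.3 kcal/mol above the minimum at the reactant end of the path, with 1.51 Å for Si1-H2 (bond order 0.84), 2.03 Å for S2-H2 (0.12). The point at 96% of that stretch is not the path's end: its energy stands 52.8 kcal/mol above the minimum at the product end of the path. The step comes out with a reaction energy that comes to -42.5 kcal/mol between the minima at the two ends of the path, in electronic energy at B3LYP-D3(BJ)/def2-SVP in the gas phase.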